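Which bonds change in this step, `CC(C)(C)[C:3]#[N+:5][CH-:7]/[C:4](C)=[N:2]/C>>CC(C)(C)[c:3]1[n:2](C)[c:4](C)[cH:7][n:5]1`, and how large is its barrier from one calculation to the other?

One bond has to be made, C3-N2, and no bond has to be broken outright: the other three changes are changes of bond order along a chain that stays connected. The step drawn here, read from left to right, is a ring closure of a C-imidoyl nitrile ylide to an imidazole.

Take the reactant along that chain, which runs C3, N5, C7, C4, N2. C3 carries a tert-butyl group and is joined to N5 by a triple bond. N5 bears the formal positive charge and has a single bond to C7. C7 bears the formal negative charge and one hydrogen, and it has a single bond to C4. C4 carries a methyl group and is joined to N2 by a double bond. N2 carries a methyl group of its own, and it stands at the far end of the chain from C3.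

C3-N2 forms between those two ends, and the chain of five atoms closes into a five-membered ring. In the same step C3-N5 drops from a triple to a double bond, C7-C4 rises to a double bond, and C4-N2 drops to a single bond. The product is a neutral imidazole with both formal charges gone: N2 now has three neighbours, C3, C4 and its methyl group, and N5 is the ring nitrogen that bears no substituent.

On geometries from B3LYP-D3(BJ)/def2-SVP throughout: electronic energies in the gas phase, with barriers from the reactant at its lowest located minimum. At B3LYP-D3(BJ)/def2-SVP this step's barrier is 1.1 kcal/mol, at ωB97M-V/def2-TZVP 0.5 kcal/mol: a move by -0.6 kcal/mol. Its class, 40 steps computed alike, has a median of -0.5 kcal/mol for that change, with eight of ten from -0.9 kcal/mol to +1.0 kcal/mol: this step lies inside that span. Between B3LYP-D3(BJ)/def2-SVP and ωB97M-V/def2-TZVP the class's median move is small, -0.5 kcal/mol: on a next step of this class computed alike it is the allowance that counts: 1.5 kcal/mol around the barrier at B3LYP-D3(BJ)/def2-SVP with the median added, as in eight of ten or more of these steps. On this step itself 1.1 kcal/mol with the median added gives 0.6 kcal/mol, 0.1 kcal/mol from the 0.5 kcal/mol at ωB97M-V/def2-TZVP: within that allowance; without the median added the miss is 0.6 kcal/mol; this step is itself among the 40 steps counted.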